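How high is the barrier when this ring leaves its chair? Begin with the drawing. `c1cc(c2c(c1)nccc2)CCC[C:8](=[O:7])[N:4]1[CH2:9][C@H:1]([CH3:5])[N:6](c2ncc(F)cc2C)[CH2:3][CH2:2]1` The ring to watch runs C3-C2-N4-C9-C1-N6, and N6 bonds back to C3, which puts N4 and N6 opposite each other. N4 carries the acyl carbon C8 with its oxygen O7, and from C8 a chain of methylene groups reaches out to a quinoline. N6 carries a pyridine ring with a methyl group beside the attachment point and a fluorine further round. C1 carries the methyl carbon C5. What happens here is a piperazine ring passing out of its chair. In the chair, C5 on C1 is equatorial. From the chair the ring passes to a twist-boat. Both geometries and energies rest on a neural network potential, OrbMol v2.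

The forecaster pictured the ring climbing from the chair through a half-chair-like crest, with several torsions about C1-C9, C2-C3 and the ring nitrogens nearly eclipsed, and took a plain saturated carbocycle as the yardstick. Ring nitrogens carried smaller torsional penalties than carbons, the forecaster reasoned, and N4, flattened by conjugation with C8 and O7, made distortion around it cheap, although the amide had to stay planar, which limited the gain. At N6 the methyl beside the attachment point forced the pyridine ring out of plane, leaving that nitrogen fairly pyramidal. The forecaster also saw equatorial C5 lying against the aryl group on N6, a built-in strain in the chair that twisting could relieve, partly at the crest and further in the twist-boat. The distant quinoline chain seemed too flexible to favour either side. The forecast therefore settled on a barrier a little below the carbocyclic value and a twist-boat somewhat less penalised than in the plain ring.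

Now turn to the calculation. The potential was built to copy ωB97M-V/def2-TZVPD. Take the geometry first. The total pucker of the ring reads 0.61 Å in the transition state, against 0.56 Å in the chair and 0.75 Å in the twist-boat. At the saddle point the angle sum at N4 comes to 360°; it is about 355° in the chair and about 360° in the twist-boat. The tilt about N4-C8, counted from flat, is about 0° in the transition state. Values are gas-phase electronic energy, counted from the first minimum. The ring passes over a saddle point 5.7 kcal/mol above the start. The path started from a single initial conformer. The end lies 2.6 kcal/mol above the start. The twist-boat has a barrier of 3.1 kcal/mol for the way back. The step ends before the opposite chair, which was not computed. Now for the verdicts on the forecast. For the barrier the guess stood at 9.5 kcal/mol, 3.8 kcal/mol too high. The guess for end minus start, 4.5 kcal/mol, lay 1.9 kcal/mol too high.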